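Bonds to make and break in `N#[C:4][C:6](=[O:1])[C:5](N)=O>>[O+:1]#[C-:6].N#[C:4][C:5](N)=O`: C5-C4 to make, C5-C6 and C6-C4 to break, with C6-O1 changing its order. A carbon-carbon bond forms, two carbon-carbon bonds break and a carbon-oxygen double bond becomes a triple bond: this step and the other members of its class, steps that start from one molecule, taken from two public data sets and computed anew, share this pattern of bonds. The class takes in which changing bonds share an atom and leaves out all else in a structure; in size the members go up to 10 non-hydrogen atoms. The reactant `N#[C:4][C:6](=[O:1])[C:5](N)=O` is an open-chain molecule of seven non-hydrogen atoms, with three carbons in a row: C4, C6, C5. C6 is the middle one, a ketone carbon with O1 as its carbonyl oxygen. C4 is the carbon of a cyano group, bearing a triple bond to nitrogen and nothing else besides C6. C5 is the carbon of a primary amide, bearing an amino nitrogen and a carbonyl oxygen besides C6. The three carbons carry no hydrogen; the only hydrogens in the molecule are the two on the amide nitrogen. At the saddle point, three of the four labelled atoms form a ring and the other labelled atom lies outside it. One molecule gives two: the middle carbon and its oxygen come away as carbon monoxide, `[C-:6]#[O+:1]`, drawn with a formal minus charge on C6 and a formal plus charge on O1, and in `N#[C:4][C:5](N)=O` the new C5-C4 bond puts the cyano carbon straight onto the amide carbon. On geometries from B3LYP-D3(BJ)/def2-SVP throughout: electronic energies in the gas phase, with barriers from the minimum at the reactant end of the path. This step's barrier reads 65.6 kcal/mol at M06-2X/def2-TZVP and 65.0 kcal/mol at ωB97M-V/def2-TZVP, a move by -0.6 kcal/mol. Eight of ten of the 37 steps of its class computed alike show a move between 0.0 kcal/mol and +2.0 kcal/mol, with a median of +1.3 kcal/mol: this step lies under the lower end of that span. Take the barrier at M06-2X/def2-TZVP of a next step computed alike and add the median of its class; the barrier at ωB97M-V/def2-TZVP should lie within 1.3 kcal/mol of that: of the steps counted, eight of ten or more bear that out. This step's own two misses: 0.6 kcal/mol with nothing added, 1.9 kcal/mol with the median added (66.9 kcal/mol against 65.0 kcal/mol); the second is outside the allowance; on this step the median added makes the miss larger, not smaller. This step is itself among the 37 steps counted.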